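The groups at the reacting atoms can be read straight off the drawing: `F[C:10]1=[CH:8][CH2:6][CH2:13][CH:2]=[CH:5]1.O=C1OC(=O)[CH:3]=[CH:7]1>>F[c:10]1[cH:8][cH:6][cH:13][cH:2][cH:5]1.O=C1OC(=O)[CH2:3][CH2:7]1`. As drawn, from left to right, this step is a transfer of two hydrogens from a dihydroarene to an alkene, drawn as one step.

The molecule giving up hydrogen is a fluorinated cyclohexadiene. Its six-membered carbon ring holds two drawn double bonds, C10-C8 and C2-C5, conjugated through the single bond between C10 and C5. Fluorine sits on C10, an inner carbon of that diene, and it is the one substituent on the ring. The hydrogens that leave stand on C6 and C13, the two neighbouring methylene carbons: H6 on C6, H13 on C13. Each of these carbons carries one further hydrogen. C6 is bonded to C8, which places fluorine two atoms away from C6. C13 is bonded to C2, and C2 bears a hydrogen as its one substituent.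

The molecule taking up hydrogen is maleic anhydride, a five-membered ring of a ring oxygen, two carbonyl carbons and the alkene carbons C3 and C7. C3 and C7 each bear one hydrogen and one carbonyl carbon of the anhydride.

H6 passes from C6 to C7, and H13 passes from C13 to C3. So H6-C6 and C13-H13 break, while H6-C7 and H13-C3 form. C7-C3 drops to a single bond. In the six-membered ring, C6-C13, C6-C8, C13-C2 and C10-C5 gain double-bond character. C10-C8 and C2-C5, double as drawn in the diene, become bonds of a benzene ring. What comes out is fluorobenzene, with its new benzene ring, and succinic anhydride, in which C3 and C7 are methylene carbons.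

Electronic energies in the gas phase, barriers from the separated molecules; both levels on geometries from B3LYP-D3(BJ)/def2-SVP. From B3LYP-D3(BJ)/def2-SVP to B3LYP-D3(BJ)/def2-TZVP this step's barrier goes from 16.9 kcal/mol to 21.3 kcal/mol: by +4.4 kcal/mol. Eight of ten of the 32 steps of its class computed alike show a move between +3.4 kcal/mol and +4.9 kcal/mol, with a median of +4.1 kcal/mol: this step lies inside that span. What to allow for on a next step of this class computed alike: 0.8 kcal/mol around the barrier at B3LYP-D3(BJ)/def2-SVP with the class's median added, as in eight of ten or more of these steps. For this step too the sum came within the allowance: 21.0 kcal/mol, 0.3 kcal/mol from its barrier at B3LYP-D3(BJ)/def2-TZVP; without the median added the miss is 4.4 kcal/mol; this step is one of the 32 steps counted. B3LYP-D3(BJ)/def2-TZVP puts this step's barrier too low: on the same geometries ωB97M-V/def2-TZVP gives 28.8 kcal/mol.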